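The forecaster thought first of an azide meeting a carbon-carbon double bond. The drawn reaction is `COC(=O)C[N:3]=[N+:2]=[N-:9].NC(=O)[CH:8]=[CH2:5]>>COC(=O)C[N:3]1[N:2]=[N:9][C@@H:8](C(N)=O)[CH2:5]1`. The step drawn here, read from left to right, is a 1,3-dipolar cycloaddition of an azide to an alkene. Partner A is `COC(=O)C[N:3]=[N+:2]=[N-:9]`, which bears N2, N3 and N9, and partner B is `[CH2:5]=[CH:8]C(N)=O`, which bears C5 and C8.

A chemist reading the drawing starts by placing the atoms. In partner A, N3 carries the methylene group that leads to the methyl ester, N2 stands in the middle of the nitrogen chain and N9 is the free end. In partner B, C8 carries the amide group and C5 is the bare methylene end of the double bond. Two bonds form, N3-C5 and N9-C8, and they close a five-membered ring that holds N3, N2, N9, C8 and C5. N3-N2 drops to a single bond, and C5-C8 drops to a single bond. The methyl ester and the amide come through the step unchanged as drawn. C8 ends up as a stereocentre that bears the amide group, a hydrogen, C5 and N9.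

The forecaster reasoned that the amide group on C8 draws electron density out of the alkene. It reasoned that electrons should flow mainly from the azide into the alkene. The forecaster thought the ester group should weaken the azide as a donor, and that the barrier should be somewhat higher than for a plain alkyl azide. The forecaster mistook N9 for the more nucleophilic end, which in an azide is the substituted nitrogen, N3. On that view, N3 should be less ready to bond because it bears the alkyl group. The forecaster expected N9-C8 to be clearly the shorter of the two forming bonds at the transition state, even with the amide group on C8. The forecaster judged that the transition state should stand near the middle of the path. For the climb, the forecaster reasoned that alkyl azides add slowly to activated alkenes at room temperature. It expected free energy to carry an entropic penalty, and that counting from the complex of the two molecules should add to the barrier.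

Now the structures from the calculation. In the calculation the path runs in one stage, and the saddle point carries a single imaginary frequency of 406i cm-1. The reacting atoms form a ring of five atoms there, and the non-reacting carbonyl group on C8 is s-cis, its oxygen on the same side of its bond to C8 as the double bond C5-C8.

How long are the forming bonds at the saddle point? Start with the contact between the chain nitrogen that bears the side chain and the methylene carbon: the optimised structure has an N3-C5 distance of 2.05 Å at the transition state. The forecast of 2.30 Å for N3-C5 is 0.25 Å longer than the calculated value. At the free end of the azide the new contact shows an N9-C8 distance of 2.26 Å. On this contact, the forecast of 2.15 Å for N9-C8 is 0.11 Å shorter than the calculated value and counts as a hit. Set side by side, N3-C5 at the transition state, 2.05 Å, is shorter than N9-C8, 2.26 Å. The forecast that N9-C8 would be clearly the shorter forming bond does not hold. In the finished ring these atoms sit at an N3-C5 distance of 1.47 Å at the product end of the path and an N9-C8 distance of 1.49 Å.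

For the progress of the bonds, the bond orders are of Wiberg's kind, in the IAO basis and the charges are IAO charges, at B3LYP-D3(BJ)/def2-SVP. Bond by bond, N3-C5 stands at 40% of its change in bond order at the transition state, and N9-C8 stands at 31% of its change in bond order. The bonds already present in the two molecules show a bond order of 1.41 for N3-N2, a bond order of 1.51 for C5-C8 and a bond order of 2.14 for N2-N9. The two forming bonds have made 36% of their change in bond order on average, and the calculation adds a synchronicity of 0.87 at the transition state. On the place of the saddle point along the path, the blind forecast that the transition state would be central does not hold: the transition state is early.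

That leaves the question of what the step costs. What follows is free energy (harmonic, 1 M) at ωB97M-V/def2-TZVP on geometries from B3LYP-D3(BJ)/def2-SVP in the gas phase, with each barrier counted from the complex of the two partners, wherever nothing else is named. Bending each molecule into its saddle-point shape has its price: the electronic distortion energy of partner A at B3LYP-D3(BJ)/def2-SVP in the gas phase, 20.9 kcal/mol, is larger than that of partner B, 6.3 kcal/mol. Against that stands an electronic interaction energy of -21.4 kcal/mol between the two distorted partners at the transition state at B3LYP-D3(BJ)/def2-SVP in the gas phase. The 20.9 kcal/mol of electronic energy to distort partner A, the 6.3 kcal/mol of electronic energy to distort partner B and the electronic interaction energy of -21.4 kcal/mol between them add up to the barrier of 5.8 kcal/mol in electronic energy above the separated molecules at B3LYP-D3(BJ)/def2-SVP in the gas phase.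

Over the whole step the calculation has a -22.4 kcal/mol reaction energy at ωB97M-V/def2-TZVP//B3LYP-D3(BJ)/def2-SVP in the gas phase, in free energy (harmonic, 1 M), between the minima at the two ends of the path. The climb itself comes out as a 21.6 kcal/mol barrier at ωB97M-V/def2-TZVP//B3LYP-D3(BJ)/def2-SVP in the gas phase, in free energy (harmonic, 1 M), above the complex of the two partners. The blind forecast of 28.0 kcal/mol for the barrier in free energy (harmonic, 1 M) above the complex of the two partners at ωB97M-V/def2-TZVP//B3LYP-D3(BJ)/def2-SVP in the gas phase lies 6.4 kcal/mol over the calculated value.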